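How large is the gap between the barriers that two kinds of calculation give for the step `[H]/[N:9]=[C:6](\O)[O:2][C:1](=C)C>>C=[C:1](C)[NH:9][C:6](O)=[O:2]`, where does that gap stand within its class, and what is to be allowed for on a next step of the class? The bond to be made is C1-N9, and the bond to be broken is C1-O2. The steps of one class all share one pattern of changing bonds between the same elements; in this step a carbon-nitrogen bond forms, a carbon-oxygen bond breaks, a carbon-oxygen single bond becomes a double bond and a carbon-nitrogen double bond becomes a single bond; the members are steps that start from one molecule, taken from two public data sets and computed anew. In the steps of one class the same bonds change and the same ones share an atom; the members have at most 9 non-hydrogen atoms. The reactant is a single open-chain molecule with C6 at its centre. C6 carries three heteroatoms: N9 by a double bond, O2 by a single bond, and the oxygen of a hydroxyl group by a single bond. N9 bears one hydrogen. O2 bridges C6 and C1. C1 is an alkene carbon: it bears a methyl group and is double-bonded to a terminal methylene group. C1, with these two groups, passes from O2 to N9, and both of these atoms stand on C6. At the saddle point the reacting atoms C1, O2, C6 and N9 form a ring of four atoms. C6-O2 rises to a double bond and C6-N9 drops to a single bond. The product is a carbamic acid with an alkenyl group on nitrogen: N9 now bears C1, C6 and its hydrogen, and O2 is the carbonyl oxygen on C6. Geometries from B3LYP-D3(BJ)/def2-SVP; on them electronic energies in the gas phase, barriers from the minimum at the reactant end of the path. +0.4 kcal/mol: by so much this step's barrier moves from B3LYP-D3(BJ)/def2-SVP, 47.1 kcal/mol, to ωB97M-V/def2-TZVP, 47.5 kcal/mol. Of its class 50 steps are computed alike: for them that move has a median of +1.5 kcal/mol, and eight of ten lie between +0.1 kcal/mol and +4.7 kcal/mol: this step lies inside that span. The class's median move, +1.5 kcal/mol, is smaller than the allowance, so it is the allowance that counts; what carries over to a next step computed alike is the barrier at B3LYP-D3(BJ)/def2-SVP plus the class's median, with an allowance of 3.2 kcal/mol, as an estimate of the barrier at ωB97M-V/def2-TZVP: the sum lay that near in eight of ten or more of the steps counted. Left as it stands, this step's 47.1 kcal/mol at B3LYP-D3(BJ)/def2-SVP lies 0.4 kcal/mol from its barrier at ωB97M-V/def2-TZVP; the class's median added gives a sum of 48.6 kcal/mol, 1.1 kcal/mol away: within the allowance; for this one step adding the median widens the miss. This step is itself among the 50 steps counted.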